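In `C[N+:4](=[CH2:7])[C-:1](C(F)(F)F)[C:6](C1CC1)=[O:9]`, the methylene end C7 is double-bonded to N4, which carries a methyl group and the formal positive charge. N4 is also joined to C1, which carries the formal negative charge and the trifluoromethyl group. Next to C1 stands C6, which bears the cyclopropyl group and is double-bonded to O9. The product is `C[N:4]1[CH2:7][O:9][C:6](C2CC2)=[C:1]1C(F)(F)F`.

The step drawn here, read from left to right, is a ring closure of an acyl azomethine ylide to a 4-oxazoline.

The product holds a five-membered ring. Its atoms, in order, are N4, C7, O9, C6 and C1. Comparing the two drawings, C7-O9 is the new bond, and nothing else is drawn as made or broken. N4-C7 drops to a single bond, C6-O9 drops to a single bond, and C1-C6 rises to a double bond. The trifluoromethyl group stays on C1, and the cyclopropyl group stays on C6. This leaves several open questions. How long is the new bond at the saddle point? How far have the changing bonds moved there? What happens to the charge on the two atoms that meet?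

The optimised structure has a C7-O9 distance of 2.05 Å at the transition state, against a C7-O9 distance of 1.45 Å at the product end of the path.

Now for the electronic description. The bond orders are of Wiberg's kind, in the IAO basis and the charges are IAO charges, at B3LYP-D3(BJ)/def2-SVP. The new bond shows a bond order of 0.35 for C7-O9 at the transition state, and C7-O9 stands at 31% of its change in bond order. Around the ring, the same structure has a bond order of 1.37 for C1-C6, a bond order of 1.46 for N4-C7 and a bond order of 1.42 for C6-O9. Where, then, does this point lie between the two ends? The saddle point is early, and the path has a single stage.

Turning to the two atoms that meet, the methylene end has -0.18 e on C7 at the reactant end of the path and -0.03 e on C7 at the transition state. The oxygen partner has -0.51 e on O9 at the reactant end of the path and -0.47 e on O9 at the transition state.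

How high is the climb to the saddle point? What follows is free energy (low modes after Grimme, 1 atm) at ωB97M-V/def2-TZVP on geometries from B3LYP-D3(BJ)/def2-SVP in the gas phase, with each barrier counted from the minimum at the reactant end of the path, wherever nothing else is named. The calculation gives a barrier that comes to 1.5 kcal/mol above the minimum at the reactant end of the path, in free energy (low modes after Grimme, 1 atm) at ωB97M-V/def2-TZVP//B3LYP-D3(BJ)/def2-SVP in the gas phase.

Where does the step end? The closed ring comes out with a -15.3 kcal/mol reaction energy between the minima at the two ends of the path, in free energy (low modes after Grimme, 1 atm) at ωB97M-V/def2-TZVP//B3LYP-D3(BJ)/def2-SVP in the gas phase.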